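The structures come first: `CC[N:4](CCC[CH2:8][Br:5])[C@H]1C[C@H](S(=O)(=O)c2c1cc(S(=O)(N)=O)s2)CCC>>[C@H]1(c2cc(sc2S(=O)([C@@H](C1)CCC)=O)S(=O)(N)=O)[N+:4]1([CH2:8]CCC1)CC.[Br-:5]`. N4 carries an ethyl group, a ring carbon and a chain of four carbons, and the terminal carbon of that chain, C8, bears Br5. That ring carbon is bonded to a thiophene ring with a sulfonamide group, and a sulfone group belongs to the same ring system. What happens here is a displacement of bromide by an amine of the same chain, which closes a ring. N4-C8 forms and C8-Br5 breaks. The product holds a five-membered ring around a positively charged nitrogen, and bromide stands beside it as an anion.

What should these groups do to the step? The forecaster reasoned that a neutral molecule giving a separated cation and anion would have to pay for the developing charges through internal electrostatics. It expected a late transition state, with the leaving group largely departed. The forecaster thought that the short tether would prevent a collinear arrangement of nitrogen, carbon and bromine. The forecaster reasoned that the ethyl group and the ring carbon on nitrogen would raise the barrier, and that the nearby thiophene with its sulfone and sulfonamide groups would lower the nucleophilicity of nitrogen. Those polar groups could stabilise the growing charge separation, in the forecaster's view. Bromide should leave readily, and a tertiary amine should be a good nucleophile.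

What has to be known now is where the atoms stand. How long is the bond that must break? The calculation returns C8-Br5 at 1.95 Å in the path's first minimum. And at the transition state, where do the two reacting bonds stand? The optimised structure has 1.97 Å for N4-C8 and 2.57 Å for C8-Br5 at the saddle. Take N4-C8. The forecast of 2.05 Å for N4-C8 ended up 0.08 Å too long. For the bond that breaks, the guess of 2.55 Å for C8-Br5 ended up 0.02 Å too short. What length does the new bond need to reach? Computation places N4-C8 at 1.53 Å in the path's last minimum.

Lengths alone do not say how much bonding remains. The bond orders are of Wiberg's kind, taken from GFN2-xTB. What do the two reacting bonds amount to at the saddle point? Here the calculation finds N4-C8 with a bond order of 0.38 at the saddle beside C8-Br5 with a bond order of 0.50.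

What does that structure cost? The neural network potential OrbMol v2 gave both energies and geometries. Barriers count from the path's first minimum, as gas-phase electronic energy, save where noted. This step has a barrier that comes to 32.5 kcal/mol. The blind guess of 27.0 kcal/mol for the barrier proved 5.5 kcal/mol too low. Where does the step come out? It carries a reaction energy that comes to 3.8 kcal/mol between the path's two minima, where the products lie together as an ion pair. The path began from a single starting conformer. The potential imitates ωB97M-V/def2-TZVPD. The reaction energy is uphill only because nothing solvates the ions in the gas phase: in a polar solvent such a ring closure runs downhill, to the ammonium salt.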